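The step is `O=S(=O)(/C=C/c1ccccn1)c1cc[c:2]([Br:3])cc1.[Cu:1]<-1(<-[n]2c(-c3cccc[n]13)cccc2)[N:4]1C(=O)CCC1>>[Cu:1]<-1(<-[n]2c(-c3[n]1cccc3)cccc2)([c:2]1ccc(S(=O)(/C=C/c2ncccc2)=O)cc1)([N:4]1CCCC1=O)[Br:3]`. The walk starts at the pyridine ring at one end of the first molecule, whose ring carbon next to the nitrogen carries an alkene link. That link ends at a sulfonyl group, and the sulfur also holds a benzene ring. On that ring, opposite the sulfur, C2 bears Br3. The walk then crosses to the second molecule and reaches the metal, Cu1, where N4 sits in a ring beside a carbonyl group. At the start Cu1 holds bipyridine and a deprotonated pyrrolidinone. The step is the cleavage of an aryl-halogen bond at a neutral copper complex, an oxidative addition. As drawn, Cu1-C2 and Cu1-Br3 form, and C2-Br3 breaks. The neural network potential OrbMol v2 produced the structures and energies.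

The drawing leaves several matters open. How do the drawn partners stand at the outset? At the start the two molecules lie together as a single complex. At the start the aryl halide lies beside the complex and is not bound to Cu1, so the barrier holds its whole approach. Which spin state does the copper centre take? The complex was taken as a singlet throughout.

How far has C2-Br3 stretched along the path? In the starting form C2-Br3 is 1.90 Å, at the top of the barrier 2.41 Å, in the final form 2.82 Å. When does the new bond from Cu1 to the aryl carbon take shape? Cu1-C2 is 1.95 Å at the top of the barrier and 1.90 Å in the final form. And the bond from Cu1 to the halogen? Cu1-Br3 runs from 2.30 Å at the top of the barrier to 2.29 Å in the final form. What happens to the bond that stays in place, from the metal to the ring nitrogen? Cu1-N4 runs from 1.98 Å at the top of the barrier to 1.92 Å in the final form. How do the angles at the metal read? At the top of the barrier the angle C2-Cu1-Br3 is 69°, in the final form 84°. The angle N4-Cu1-C2 goes from 98° at the top of the barrier to 90° in the final form.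

What energy does the path demand? OrbMol v2 aims to copy ωB97M-V/def2-TZVPD, and a small network trained at that level on like steps corrected the electronic energies. Zero-point energy is left out of the electronic energies. Gas-phase electronic energy is meant, measured from the first minimum. The path crosses a saddle point 31.2 kcal/mol above the start. The barrier is counted from a single arrangement and conformer of the partners, and a lower one is not ruled out. Where does the path end? The second minimum sits 30.0 kcal/mol above the first. Does anything hold the final form in place? It faces an activation barrier of 1.2 kcal/mol for the way back. In one direction, forward or back, the barrier lies near the method's error. Only this step of the cycle was computed. One nitrogen of the chelating ligand is held only loosely by copper once this step has ended.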